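In the diene `F[C:4]([CH:5]=[CH2:7])=[CH2:6]` the fluorine atom sits on C4, an inner carbon, and the methylene end C6 is bonded directly to it. C5, which bears a hydrogen, joins C4 to the second methylene end, C7. In the aldehyde `Fc1c(F)c(F)c(C[CH:3]=[O:9])c(F)c1F` the carbonyl carbon C3 bears a hydrogen and a methylene group carrying a pentafluorophenyl ring, and O9 is the carbonyl oxygen. The fluorine therefore marks the two ends of the diene as different, and the aldehyde can join them in two ways.

The meta connection is drawn as `F[C:4]([CH:5]=[CH2:7])=[CH2:6].Fc1c(F)c(F)c(C[CH:3]=[O:9])c(F)c1F>>Fc1c(F)c(F)c(C[C@@H:3]2[CH2:6][C:4](F)=[CH:5][CH2:7][O:9]2)c(F)c1F`. Here C6-C3 forms and C7-O9 forms, giving `F[C:4]1=[CH:5][CH2:7][O:9][C@H:3](Cc2c(F)c(F)c(F)c(F)c2F)[CH2:6]1`, a ring of six atoms with C6 between C3 and C4. The para connection is drawn as `F[C:4]([CH:5]=[CH2:7])=[CH2:6].Fc1c(F)c(F)c(C[CH:3]=[O:9])c(F)c1F>>Fc1c(F)c(F)c(C[C@H:3]2[CH2:7][CH:5]=[C:4](F)[CH2:6][O:9]2)c(F)c1F`. Here C7-C3 forms and C6-O9 forms, giving `F[C:4]1=[CH:5][CH2:7][C@H:3](Cc2c(F)c(F)c(F)c(F)c2F)[O:9][CH2:6]1`, a ring of six atoms with C3 and C4 opposite one another. In both connections C3-O9 drops to a single bond, C6-C4 and C5-C7 drop to single bonds, and C4-C5 rises to a double bond. Each connection is reached by two paths that go by the names endo and exo, and the two paths of one connection lead to the same product as drawn. That makes four paths: exo meta, endo para, exo para and endo meta. At every transition state the reacting atoms form a ring of six atoms.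

Two questions stand open. Which of the four paths has the lowest barrier, and do the reaction energies of the two connections go with the barriers?

The transition states come first, and charges are IAO charges and bond orders are Wiberg bond orders in the IAO basis, at B3LYP-D3(BJ)/def2-SVP. How far have the forming bonds come on each path, and where does the charge sit?

Taking the paths in turn, on average the two forming bonds stand at 42% of their change in bond order at the transition state of the exo meta path, with a synchronicity of 0.85 at the transition state of the exo meta path. The diene ends show C6 with a charge of -0.35 e at the transition state of the exo meta path and C7 with a charge of -0.12 e. The carbonyl unit has C3 with a charge of 0.17 e and O9 with a charge of -0.45 e.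

Turning to the para connection, on average the two forming bonds stand at 43% of their change in bond order at the transition state of the endo para path, with a synchronicity of 0.83 at the transition state of the endo para path. In that structure, at the transition state of the endo para path, C6-O9 is less advanced than C7-C3. The diene ends show C7 with a charge of -0.28 e at the transition state of the endo para path and C6 with a charge of -0.17 e. The carbonyl unit has C3 with a charge of 0.16 e and O9 with a charge of -0.44 e.

The second para path gives a parallel account: on average the two forming bonds stand at 41% of their change in bond order at the transition state of the exo para path, with a synchronicity of 0.89 at the transition state of the exo para path. The diene ends show C7 with a charge of -0.29 e at the transition state of the exo para path and C6 with a charge of -0.17 e. The carbonyl unit has C3 with a charge of 0.15 e and O9 with a charge of -0.43 e.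

Back in the meta connection, on average the two forming bonds stand at 41% of their change in bond order at the transition state of the endo meta path, with a synchronicity of 0.83 at the transition state of the endo meta path. The diene ends show C6 with a charge of -0.34 e at the transition state of the endo meta path and C7 with a charge of -0.12 e. The carbonyl unit has C3 with a charge of 0.18 e and O9 with a charge of -0.46 e. Along the reaction coordinate, the transition state is central in all four paths.

The barriers come next. The setting, unless another is named: electronic energy, ωB97M-V/def2-TZVP//B3LYP-D3(BJ)/def2-SVP, the gas phase, with a barrier measured from the separated molecules. The calculation arranges them as follows: in rising order of the barrier in electronic energy above the separated molecules at ωB97M-V/def2-TZVP//B3LYP-D3(BJ)/def2-SVP in the gas phase: the endo meta path, 23.3 kcal/mol; the exo meta path, 24.7 kcal/mol; the endo para path, 27.0 kcal/mol; the exo para path, 30.3 kcal/mol. The four paths span a range of 7.0 kcal/mol between the lowest and the highest value of the barrier in electronic energy above the separated molecules at ωB97M-V/def2-TZVP//B3LYP-D3(BJ)/def2-SVP in the gas phase in the series.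

Within the meta connection, the endo meta path is favoured over the exo meta path, of the paths computed, and the barrier in electronic energy above the separated molecules at ωB97M-V/def2-TZVP//B3LYP-D3(BJ)/def2-SVP in the gas phase of the exo meta path lies 1.4 kcal/mol above that of the endo meta path. For the two endo paths, the barrier in electronic energy above the separated molecules at ωB97M-V/def2-TZVP//B3LYP-D3(BJ)/def2-SVP in the gas phase of the endo meta path lies 3.7 kcal/mol below that of the endo para path.

For comparison, the geometry's own level has a barrier on the exo meta path of 19.2 kcal/mol in electronic energy above the separated molecules at B3LYP-D3(BJ)/def2-SVP in the gas phase and a barrier on the endo para path of 19.5 kcal/mol in electronic energy above the separated molecules at B3LYP-D3(BJ)/def2-SVP in the gas phase. Beside these stand a barrier on the exo para path of 24.4 kcal/mol in electronic energy above the separated molecules at B3LYP-D3(BJ)/def2-SVP in the gas phase and a barrier on the endo meta path of 17.8 kcal/mol in electronic energy above the separated molecules at B3LYP-D3(BJ)/def2-SVP in the gas phase.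

Now the reaction energies. In rising order of the reaction energy in electronic energy between the separate, relaxed molecules of the two sides at ωB97M-V/def2-TZVP//B3LYP-D3(BJ)/def2-SVP in the gas phase: the endo meta path, -28.9 kcal/mol, and the exo meta path, -28.9 kcal/mol, about the same; the endo para path, -27.0 kcal/mol, and the exo para path, -27.0 kcal/mol, about the same. Does the reaction energy go along with the barrier here?

Among the four paths, in every pair that differs in both, the lower barrier in electronic energy above the separated molecules at ωB97M-V/def2-TZVP//B3LYP-D3(BJ)/def2-SVP in the gas phase goes with the lower reaction energy between the separate, relaxed molecules of the two sides; in two further pairs the barrier differs though the reaction energy does not.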